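Student: What happens, bond by bond, in this reaction: `C/[N+:1]([O-:4])=[CH:9]/C1CC1.C[C:7](C(=O)C(F)(F)F)=[CH2:3]>>C[N:1]1[O:4][C@:7](C)(C(=O)C(F)(F)F)[CH2:3][C@H:9]1C1CC1`?

Tutor: Let us name the bonds that have to be made. C9-C3 forms between two carbon atoms, and O4-C7 forms between the oxygen atom and the other alkene carbon. On the way, C9-N1 drops to a single bond, and C3-C7 drops to a single bond too.

Now read the two reactants. One is `C/[N+:1]([O-:4])=[CH:9]/C1CC1`: N1 carries a methyl group and the positive charge, O4 is bonded to N1 and carries the negative charge, and C9, double-bonded to N1, carries a cyclopropyl group and one hydrogen. The other is `C[C:7](C(=O)C(F)(F)F)=[CH2:3]`: C3 is a methylene end, double-bonded to C7, and C7 carries a methyl group and the trifluoroacetyl group.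

The step drawn here, read from left to right, is a 1,3-dipolar cycloaddition of a nitrone to an alkene.

The product `C[N:1]1[O:4][C@:7](C)(C(=O)C(F)(F)F)[CH2:3][C@H:9]1C1CC1` holds a five-membered ring. Walk round that ring and you pass N1, O4, C7, C3 and C9, then come back to N1. C7 keeps its methyl group and the trifluoroacetyl group, C9 keeps its cyclopropyl group, and N1 keeps its methyl group. In the drawn product N1 and O4 carry no formal charge. The calculated transition state is endo, with the trifluoroacetyl group as the reference group, and s-cis.

Before we walk along the path, two conventions: energies are given in electronic energy at B3LYP-D3(BJ)/def2-SVP in the gas phase and a barrier is counted from the complex of the two partners, unless something else is named. Also, bond orders are Wiberg bond orders in the IAO basis.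

Now look at the atom pairs C9 with C3 and O4 with C7. In the calculation, 26% of the way along the stretch of the path in which the bonds change, the electronic energy at B3LYP-D3(BJ)/def2-SVP in the gas phase lies 10.6 kcal/mol above the complex of the two partners; C9-C3 measures 2.28 Å (bond order 0.23), O4-C7 measures 2.49 Å (0.10).

Where does the transition state lie? The transition state lies at 40% of the stretch of the path in which the bonds change.

How far have the two forming bonds changed there? At the transition state the two forming bonds stand, on average, at 36% of their change in bond order; under 40% counts as early and over 60% as late, so it is early; the per cent of the stretch measures something else, the place on the way.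

Which of the two has come further at that saddle point? C9-C3 is further along than O4-C7 at the transition state.

How high is the saddle point? The computed climb comes out as a barrier of 13.0 kcal/mol at B3LYP-D3(BJ)/def2-SVP in the gas phase, in electronic energy, above the complex of the two partners. Right beside it stands a barrier of 16.6 kcal/mol at ωB97M-V/def2-TZVP//B3LYP-D3(BJ)/def2-SVP in the gas phase, in electronic energy, above the complex of the two partners.

Turn now to O4 and C7 again, with C9 and C3 beside them. 74% of the way along the stretch of the path in which the bonds change, the electronic energy at B3LYP-D3(BJ)/def2-SVP in the gas phase lies 5.5 kcal/mol above the complex of the two partners; C9-C3 measures 1.60 Å (bond order 0.88), O4-C7 measures 1.98 Å (0.47). Note that the point at 74% of that stretch is not the path's end: its energy stands 16.9 kcal/mol above the minimum at the product end of the path. The step comes with a -11.4 kcal/mol reaction energy at B3LYP-D3(BJ)/def2-SVP in the gas phase, in electronic energy, between the minima at the two ends of the path.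

Do the two new bonds change together or one after the other? Along the path C9-C3 changes before O4-C7.

At what places along the path can that be read? C9-C3 has made half of its change by 40% of the stretch of the path in which the bonds change, and O4-C7 has made half of its change by 72% of that stretch.

In the calculation, the path runs in one stage.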